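Three drawn bonds concern us on this board, in `c1cc(C[C:2]#[CH:7])co1.C1CO[BH:6]O1>>c1cc(C[C:2](=[CH2:7])[B:6]2OCCO2)co1`: C2-B6 has to form, C7-H6 has to form, and B6-H6 has to break. Let us walk through the atoms. On the left, B6 carries H6 and two oxygens of its ring. On the right, B6 is bonded to C2, the inner alkyne carbon, which is joined to the methylene on the furan ring. H6 ends up on C7, the terminal carbon, which then carries two hydrogens. C2-C7 is a triple bond on the left and a double bond on the right.

As drawn, from left to right, this step is a hydroboration of an alkyne by a free monomeric borane, boron and hydrogen adding to one side over four centres.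

So we have some questions to put. How high is the saddle point that joins these two ends? How far does that number move if we keep the geometries and change the level? And where does the step end up in energy? One saddle point can carry several numbers, all correct, so we keep track of what each one is.

One convention goes on the board now: unless something else is named, an energy here is an electronic energy at ωB97M-V/def2-TZVP on geometries from B3LYP-D3(BJ)/def2-SVP in the gas phase and a barrier is counted from the separated molecules. For this step the calculation gives a barrier that comes to 33.0 kcal/mol above the separated molecules, in electronic energy at ωB97M-V/def2-TZVP//B3LYP-D3(BJ)/def2-SVP in the gas phase.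

Now we hold the structures fixed and change the level alone. One set of structures, the saddle point and the minima on both sides as optimised at B3LYP-D3(BJ)/def2-SVP, gives a barrier in electronic energy above the separated molecules in the gas phase of 30.3 kcal/mol at B3LYP-D3(BJ)/def2-SVP, 33.1 kcal/mol at M06-2X/6-311+G(d,p), 32.7 kcal/mol at ωB97X-D/6-311+G(d,p), 28.6 kcal/mol at ωB97X-D/def2-SVP and 33.0 kcal/mol at ωB97M-V/def2-TZVP.

Next we read the shifts, one entry at a time. With B3LYP-D3(BJ)/def2-SVP as the reference, M06-2X/6-311+G(d,p)//B3LYP-D3(BJ)/def2-SVP gives a barrier, counted from the separated molecules, that is 2.8 kcal/mol higher, in electronic energy in the gas phase. We move on to the next entry. With B3LYP-D3(BJ)/def2-SVP as the reference, ωB97X-D/6-311+G(d,p)//B3LYP-D3(BJ)/def2-SVP gives a barrier, counted from the separated molecules, that is 2.4 kcal/mol higher, in electronic energy in the gas phase. One entry remains on our list. With B3LYP-D3(BJ)/def2-SVP as the reference, ωB97X-D/def2-SVP//B3LYP-D3(BJ)/def2-SVP gives a barrier, counted from the separated molecules, that is 1.7 kcal/mol lower, in electronic energy in the gas phase.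

That leaves the other end of the path, with the new boron-bearing double bond in place.

The step has a reaction energy of -45.6 kcal/mol between the minima at the two ends of the path, in electronic energy at B3LYP-D3(BJ)/def2-SVP in the gas phase.

The calculation returns a reaction energy of -44.1 kcal/mol between the minima at the two ends of the path, in electronic energy at ωB97M-V/def2-TZVP//B3LYP-D3(BJ)/def2-SVP in the gas phase.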